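Start at the reactant end of the path, where every bond is still as drawn and the molecule is a diazoketone, `O=[C:6]([CH:3]=[N+:4]=[N-:1])[CH2:2]Cc1ccncc1`. The step runs `O=[C:6]([CH:3]=[N+:4]=[N-:1])[CH2:2]Cc1ccncc1>>[N:1]#[N:4].O=[C:6]=[CH:3][CH2:2]Cc1ccncc1`. The step drawn here, read from left to right, is a Wolff rearrangement.

Read the left side from the carbonyl outward. C6 is the carbonyl carbon: it holds the oxygen, and its two carbon neighbours are C3 and C2. C3 is the diazo carbon, with one hydrogen, bonded to C6 on one side and to N4 on the other. N4 carries the formal plus charge, and N1, the terminal nitrogen, carries the formal minus charge. C2 is a methylene with two hydrogens, and it is the carbon that changes partners. Next to C2 stands a second methylene, which has no label and is drawn the same on both sides. That methylene carries a pyridine ring of six atoms, five carbons and one nitrogen, joined through the ring carbon opposite the nitrogen. The ring is also drawn the same on both sides.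

On the right stand two neutral molecules: `[N:1]#[N:4]`, the nitrogen molecule made of N1 and N4, and `O=[C:6]=[CH:3][CH2:2]Cc1ccncc1`, a ketene. Two bonds break and one forms. C3-N4 breaks, and the two nitrogens leave as a free molecule. C2-C6 breaks, and the methylene parts from the carbonyl carbon. C2-C3 is the new bond, so the methylene ends up on the old diazo carbon. C6-C3, a single bond on the left, rises to a double bond. C6 then holds two double bonds, one to its oxygen and one to C3. N4-N1, drawn double on the left, is drawn triple on the right. The three carbons also change their sequence: on the left C6 stands in the middle of the chain C3, C6, C2, and on the right C3 stands in the middle of the chain C6, C3, C2. C3 keeps its one hydrogen, and C2 keeps its two hydrogens and the second methylene with the pyridine ring.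

How far a bond has come means the share that it has made of its change in Wiberg bond order between the path's two ends; energies are electronic, at B3LYP-D3(BJ)/def2-SVP, in the gas phase, counted from the minimum at the reactant end of the path. 44.2 kcal/mol is the barrier, -23.7 kcal/mol the reaction energy. The saddle point has C2-C3 at 2.22 Å (bond order 0.19), C2-C6 at 1.60 Å (bond order 0.78) and C3-N4 at 2.14 Å (bond order 0.23). On the mean the three forming and breaking bonds have come 40% of their way at the saddle point; the 90 steps of its class computed alike show a median of 40%, eight of ten between 39% and 41%: this step lies at that median. Halved at the median of their reaction energies, -23.2 kcal/mol, these steps show a median of 40% at the saddle points of the more downhill half and of 40% in the other half: in this class the two halves do not part clearly; this step is of the more downhill half. From class to class: of the 87 classes computed alike, the third whose median reaction energies are the most downhill (-107.9 kcal/mol to -31.5 kcal/mol) has its classes' saddle points at a median of 27%, the middle third 39%, the third at the uphill end (-9.5 kcal/mol to +39.7 kcal/mol) 51%; this step's class, at -23.2 kcal/mol, is of the middle third; for related steps textbooks know this direction, the more downhill the earlier the saddle point, as the Hammond postulate. On the same geometries the more reliable ωB97M-V/def2-TZVP gives this step a barrier of 35.2 kcal/mol and a reaction energy of -33.4 kcal/mol. At ωB97M-V/def2-TZVP the median reaction energy for this step's class would be about -33 kcal/mol in place of -23.2 kcal/mol.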